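`FC(F)[N+:2]([BH3-:6])=[CH2:5]`

H6-C5 has to form and B6-H6 has to break, and you can read both off the drawing: `FC(F)[N+:2]([BH3-:6])=[CH2:5]>>FC(F)[N:2]([BH2:6])[CH3:5]`. As drawn, from left to right, this step is a hydride shift from boron to carbon in the Lewis adduct of a borane and an imine. The step starts from the Lewis adduct of the borane and the imine, and the B-N bond stays; the saddle point and the path are computed here for that adduct alone, in the gas phase.

What sits on the reacting atoms? B6 carries H6 and two more hydrogens, and it bears the formal negative charge. N2 bears the formal positive charge; it is bonded to B6, to the difluoromethyl group and, through a double bond, to the methylene end C5. On the product side C5 is a methyl carbon, C5-N2 drops to a single bond, and the formal charges are gone. You now have three questions. How far has H6 travelled at the saddle point? How much have the bonds changed there? How high is the climb?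

Start with the motion. The saddle point has a single imaginary frequency of 386i cm-1, and of the stretching of the two forming and breaking bonds in the imaginary mode, H6-C5 makes up 99%. Its structure shows 2.14 Å for H6-C5 and 1.24 Å for B6-H6 at the transition state. For scale, the reactant side has a B6-H6 distance of 1.22 Å at the reactant end of the path, and the product side has an H6-C5 distance of 1.10 Å at the product end of the path.

How far has each bond come? Note that charges are IAO charges and bond orders are Wiberg bond orders in the IAO basis, at B3LYP-D3(BJ)/def2-SVP. H6-C5 has made 6% of its change in bond order at the transition state, and B6-H6 has made 11% of its change in bond order. On average the two forming and breaking bonds stand at 8% of their change in bond order. And the two bonds at nitrogen? The same structure has C5-N2 with a bond order of 1.58 and B6-N2 with a bond order of 0.63. Where does that leave you on the path? The saddle point is early, and the path runs in one stage.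

What about the charge at the two ends of the shift? Boron starts with a charge of -0.36 e on B6 at the reactant end of the path and has a charge of -0.27 e on B6 at the transition state. The carbon starts with a charge of -0.05 e on C5 at the reactant end of the path and has a charge of 0.03 e on C5 at the transition state.

Now the energy. Unless something else is named, barriers are counted from the minimum at the reactant end of the path and given in enthalpy, in the gas phase, at ωB97M-V/def2-TZVP//B3LYP-D3(BJ)/def2-SVP. For the climb, the calculation gives a 21.8 kcal/mol barrier above the minimum at the reactant end of the path, in enthalpy at ωB97M-V/def2-TZVP//B3LYP-D3(BJ)/def2-SVP in the gas phase. And where does the step end? It ends with a reaction energy of -37.5 kcal/mol between the minima at the two ends of the path, in enthalpy at ωB97M-V/def2-TZVP//B3LYP-D3(BJ)/def2-SVP in the gas phase.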